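`C[C@H:6]1[CH2:7][C:9](=O)[O:2]1`

As drawn, C6 carries a methyl group and one hydrogen, C7 two hydrogens and C9 a carbonyl oxygen, and O2 joins C9 to C6: `C[C@H:6]1[CH2:7][C:9](=O)[O:2]1>>C[CH:6]=[O:2].O=[C:9]=[CH2:7]`.

As drawn, from left to right, this step is a [2+2] cycloreversion of a beta-lactone to a ketene and a carbonyl compound.

On the left stands `C[C@H:6]1[CH2:7][C:9](=O)[O:2]1`, a lactone whose ring has four members, three carbons and one oxygen. On the right stand two separate molecules, the aldehyde `C[CH:6]=[O:2]` and the ketene `[CH2:7]=[C:9]=O`. C6 is the one stereocentre of the reactant as drawn, and neither product has a stereocentre. The bonds C7-C6 and O2-C9 break. C6-O2 rises to a double bond, with C6 as the aldehyde carbon and O2 as its oxygen. C7-C9 rises to a double bond, with C9 and its carbonyl oxygen as the central carbon and oxygen of the ketene and C7 as its methylene end.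

The comparison is of electronic energies in the gas phase; both levels are run on one set of geometries, from B3LYP-D3(BJ)/def2-SVP; each reaction energy is taken between the separate, relaxed molecules of the two sides. The reaction energy of this step is 30.5 kcal/mol at M06-2X/def2-TZVP, 31.4 kcal/mol at ωB97M-V/def2-TZVP; that is a shift of +0.9 kcal/mol. Among the 167 steps counted for this class, the same change of level shifts the reaction energy by +1.6 kcal/mol in the median, by +1.0 kcal/mol to +2.1 kcal/mol in eight of ten; among those counted, this step lies under that span. For a further step of this class, the reaction energy at ωB97M-V/def2-TZVP is estimated as the one at M06-2X/def2-TZVP plus 1.6 kcal/mol, give or take 0.6 kcal/mol, that span's farthest reach from its median; such a margin covers the move from one level to the other and says nothing of the error left at the second. Worked on this step, 30.5 kcal/mol plus 1.6 kcal/mol makes 32.1 kcal/mol; the value computed at ωB97M-V/def2-TZVP is 31.4 kcal/mol, a gap of 0.7 kcal/mol, outside the margin.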